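`COC(=O)C[C:5]#[N+:4][S-:7].C[Se][CH:8]=[CH2:3]>>COC(=O)C[C:5]1=[N:4][S:7][C@H:8]([Se]C)[CH2:3]1`

`COC(=O)C[C:5]#[N+:4][S-:7].O=C[CH:8]=[CH2:3]>>COC(=O)C[C:5]1=[N:4][S:7][C@H:8](C=O)[CH2:3]1`

The two reactions drawn here belong to one class: read from left to right, each is a 1,3-dipolar cycloaddition of a nitrile sulfide to an alkene.

The methylseleno member and the formyl member start from the same nitrile sulfide, whose chain of three atoms runs from C5 through N4 to S7, with a formal positive charge on N4 and a formal negative charge on S7. A methylene group links C5 to a methyl ester. The partner in each member is a terminal alkene with the double bond C3-C8, in which C3 is an unsubstituted methylene end. In both members, two bonds form: C5-C3 and S7-C8. No bond breaks as drawn. C5-N4, drawn triple in the nitrile sulfide, stands as a double bond in the product, and C3-C8 drops to a single bond. The one group that is changed stands on C8, an atom that gains a bond: the methylseleno member carries a methylseleno group, bound through selenium, and the formyl member carries a formyl group, bound through its carbon. Each product is a five-membered ring of three carbons, one nitrogen and one sulfur, with the nitrogen and sulfur bonded to each other. In both products, C8 is a stereocentre that bears the changed group, and the ester side chain stands on C5.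

The barriers are told in electronic energy, in the gas phase; at 1.0 kcal/mol or less a gap counts as too close to call; the two barriers have one kind of zero: the separated molecules; each structure is the one optimised at B3LYP-D3(BJ)/def2-SVP, whatever the level of its energy.

The barriers at M06-2X/def2-TZVP are 8.9 kcal/mol for the methylseleno member and 5.7 kcal/mol for the formyl member; the gap is 3.2 kcal/mol, and the lower barrier is the formyl member's.

At ωB97M-V/def2-TZVP the calculation gives 7.6 kcal/mol for the methylseleno member and 4.4 kcal/mol for the formyl member; the formyl member's is the lower by 3.2 kcal/mol.

Between M06-2X/def2-TZVP and ωB97M-V/def2-TZVP the two barriers move by -1.3 kcal/mol (the methylseleno member) and -1.3 kcal/mol (the formyl member); the gap, the formyl member's barrier less the methylseleno member's, stays at -3.2 kcal/mol: no move, to the tenth.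

Taking the counted pairs of the class together, 1,039 pairs of 586 reactions, the same change of level moves a barrier by 1.3 kcal/mol in the median and a pair's gap by 0.3 kcal/mol, sizes without sign; eight of ten gaps move by 0.5 kcal/mol or less; the order that is called at M06-2X/def2-TZVP, in 696 pairs, stands at ωB97M-V/def2-TZVP in 641, is turned round in none and is too close to call in 55; the count holds this pair too.

When a further pair of the class is taken up, take the gap at M06-2X/def2-TZVP as the estimate of the gap at ωB97M-V/def2-TZVP, usually to within 0.5 kcal/mol; a single barrier is another matter: its median move, 1.3 kcal/mol, is at least twice the gap's, 0.3 kcal/mol; the 0.5 kcal/mol comes from the spread of the gaps' moves and holds nothing of the error of either level.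

This pair's own move of the gap, 0.0 kcal/mol, lies within the 0.5 kcal/mol of eight in ten; the formyl member has the lower barrier at M06-2X/def2-TZVP and at ωB97M-V/def2-TZVP alike: the order holds.

How often such an estimate holds was counted on some computed cases of the class; for further cases it may hold less often.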